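On seeing the two structures, the forecaster pictured a cycloaddition in which both new bonds are made in one event, giving a five-membered heterocycle fused to the six-membered carbocycle. The reacting molecules are `[O-:8][N+:7]#[C:5]Cl` and `CC(=O)[C:2]1=[CH:4]CCCC1`, and the product is `CC(=O)[C@:2]12CCCC[C@H:4]1[O:8][N:7]=[C:5]2Cl`. As drawn, C5-C2 forms and O8-C4 forms, C2-C4 drops to a single bond, C5-N7 drops from a triple to a double bond, and C2 ends up bearing four carbon substituents, among them the acetyl group.

The forecaster reasoned that an addition of this kind already has an electronic cost of its own. It reasoned further that joining two free molecules into one should add an entropic penalty to a free-energy barrier counted from the separated molecules. The forecaster thought that the acetyl group and the ring methylene at C2 would stand in the way of the incoming carbon, and that this would push the barrier up further. On the geometry, the forecaster judged the carbon-carbon contact to be the stronger interaction and expected it to be the shorter of the two forming bonds at the saddle point, while the oxygen-carbon contact should be the longer. The forecaster assumed that the substituted alkene and a poorly donating three-atom component would keep the saddle point from coming early, and it thought that a central position should result.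

Now to the calculation. For naming, partner A is `[O-:8][N+:7]#[C:5]Cl`, which bears C5, N7 and O8, and partner B is `CC(=O)[C:2]1=[CH:4]CCCC1`, which bears C2 and C4. At the saddle point the reacting atoms form a ring of five atoms, and the acetyl carbonyl group is s-trans to the reacting C2-C4 double bond. The geometry comes before any energy. The optimised saddle point has a C5-C2 distance of 2.26 Å at the transition state, against a C5-C2 distance of 1.51 Å at the product end of the path. On this carbon-carbon separation, the blind forecast of 2.25 Å for C5-C2 at the transition state was 0.01 Å too short, which counts as a hit. The other contact is found with an O8-C4 distance of 2.35 Å, to be set beside an O8-C4 distance of 1.45 Å at the product end of the path. The blind forecast of 2.40 Å for O8-C4 at the transition state was 0.05 Å too long, which counts as a hit.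

The energy needs its conventions stated: the level is ωB97M-V/def2-TZVP//B3LYP-D3(BJ)/def2-SVP in the gas phase and the energies are given in free energy (low modes after Grimme, 1 atm), unless something else is named; a barrier is counted from the separated molecules. The climb to the saddle point comes out as a barrier of 22.4 kcal/mol in free energy (low modes after Grimme, 1 atm) above the separated molecules at ωB97M-V/def2-TZVP//B3LYP-D3(BJ)/def2-SVP in the gas phase. For the height of this climb, the blind forecast of 27.0 kcal/mol for the barrier in free energy (low modes after Grimme, 1 atm) above the separated molecules at ωB97M-V/def2-TZVP//B3LYP-D3(BJ)/def2-SVP in the gas phase was 4.6 kcal/mol too high. The other side of the path lies at a -38.9 kcal/mol reaction energy in free energy (low modes after Grimme, 1 atm) between the separate, relaxed molecules of the two sides at ωB97M-V/def2-TZVP//B3LYP-D3(BJ)/def2-SVP in the gas phase.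

What remains is how far the bonding has come at the saddle point. A word on definitions: by bond order is meant the Wiberg bond order in the IAO basis, by charge the IAO charge, at B3LYP-D3(BJ)/def2-SVP. In these terms the bond order of C5-C2 at the transition state, 0.24, and that of O8-C4, 0.21, are about the same. Within the alkene the calculation finds a C2-C4 bond order of 1.54 at the transition state. Expressed as progress, the two forming bonds have made 24% of their change in bond order on average. As to where the saddle point lies along the path, the blind forecast that the transition state would be central does not hold: the saddle point is early.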